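On seeing `Cl/[CH:3]=[CH:7]\[CH:5]=[CH2:1].FC(F)C[CH:9]=[O:2]>>FC(F)C[C@@H:9]1[C@@H:3](Cl)[CH:7]=[CH:5][CH2:1][O:2]1` the forecaster thought that a bare carbonyl group would have to serve as the partner of a diene, with no catalyst or acid to help it.

As drawn, from left to right, this step is a hetero-Diels-Alder reaction of a diene with a heterodienophile. Partner A is `[CH2:1]=[CH:5]/[CH:7]=[CH:3]\Cl`, which bears C1, C3, C5 and C7, and partner B is `[O:2]=[CH:9]CC(F)F`, which bears O2 and C9.

What can be read off the drawing before any judgement is made? C3 carries the chlorine, C9 is the carbonyl carbon and O2 is the carbonyl oxygen. The difluoromethyl group stands two bonds away from C9, on the far side of a methylene carbon. Two bonds form, C3-C9 and C1-O2, and the six-membered ring of the product runs through C9, C3, C7, C5, C1 and O2. In that ring C3-C7 and C5-C1 drop to single bonds, C7-C5 rises to a double bond, and C9-O2 drops to a single bond.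

How hard should such a step be? The drawing holds no number, and from here on everything is argument. The forecaster reasoned that carbonyl groups were poor partners for simple dienes because the carbon-oxygen pi bond was strong and polarised. The forecaster judged that the difluoromethyl group would make C9 more electrophilic and help somewhat. It argued that the chlorine on C3 would point inward toward the hydrogens on C1 in the reactive arrangement. It reasoned that the diene would pay a penalty for this. The forecaster thought the same chlorine would also hinder the approach to C9. It concluded that these penalties should outweigh the help of the fluorines, and it guessed a figure for the barrier.

Where should the two new bonds stand at the top of the climb? The forecaster assumed that cycloadditions to a carbonyl group were strongly asynchronous. It expected C3-C9 to be well along at the transition state and C1-O2 to be clearly longer. It reasoned that one advanced bond and one long bond would put the transition state in the middle of the path. It thought a moderately exothermic reaction would point the same way.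

What has to be known before anything else is the geometry of the saddle point. In the calculation the transition state is endo, with the reacting atoms in a ring of six atoms.

How long is the new carbon-carbon bond there? The optimised structure has a C3-C9 distance of 2.06 Å at the transition state. The forecast of 2.10 Å for C3-C9 came out 0.04 Å too long, which counts as a hit.

And the new bond to oxygen? The same structure has a C1-O2 distance of 2.03 Å. The forecast of 2.40 Å for C1-O2 came out 0.37 Å too long.

How far do these distances still have to travel? For scale, the ring closes with a C3-C9 distance of 1.55 Å at the product end of the path and a C1-O2 distance of 1.42 Å.

How much bond is present at the saddle point? Bond orders are Wiberg bond orders in the IAO basis, at B3LYP-D3(BJ)/def2-SVP. The two new bonds show a C3-C9 bond order of 0.46 at the transition state and a C1-O2 bond order of 0.36.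

What of the bonds that were there from the start? The diene chain has a C3-C7 bond order of 1.36, a C7-C5 bond order of 1.45 and a C5-C1 bond order of 1.45. The carbonyl group has a C9-O2 bond order of 1.44.

What share of the whole change does that represent? C3-C9 stands at 47% of its change in bond order, and C1-O2 stands at 37% of its change in bond order. The two forming bonds have made 42% of their change in bond order on average, with a synchronicity of 0.88 at the transition state.

Does the path pause anywhere on its way? Along the path the bonds change in one stage.

Where, then, does the saddle point lie along that path? The blind forecast that the transition state would be central holds: this is a central transition state.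

Only now can the question of cost be asked, and its terms need defining. Energies are given in electronic energy at ωB97M-V/def2-TZVP//B3LYP-D3(BJ)/def2-SVP in the gas phase and a barrier is counted from the separated molecules, unless something else is named.

Where do the frontier orbitals lie? Partner A has the HOMO of partner A at -6.4 eV at B3LYP-D3(BJ)/def2-SVP and the LUMO of partner A at -1.3 eV at B3LYP-D3(BJ)/def2-SVP. Partner B has the HOMO of partner B at -7.6 eV at B3LYP-D3(BJ)/def2-SVP and the LUMO of partner B at -1.2 eV at B3LYP-D3(BJ)/def2-SVP.

Which pairing of these orbitals has the nearer gap? The gap from the HOMO of partner B to the LUMO of partner A at B3LYP-D3(BJ)/def2-SVP, 6.3 eV, is larger than the gap from the HOMO of partner A to the LUMO of partner B at B3LYP-D3(BJ)/def2-SVP, 5.2 eV.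

What must be paid to bring the partners to this geometry, and what comes back once they interact? The 32.5 kcal/mol of electronic energy to distort partner A, the 14.6 kcal/mol of electronic energy to distort partner B and the electronic interaction energy of -23.2 kcal/mol between them add up to the barrier of 23.9 kcal/mol in electronic energy above the separated molecules at B3LYP-D3(BJ)/def2-SVP in the gas phase.

Which partner pays the greater share of that bill? The electronic distortion energy of partner B at B3LYP-D3(BJ)/def2-SVP in the gas phase, 14.6 kcal/mol, is smaller than that of partner A, 32.5 kcal/mol.

What does the step give back at its end? The ring closure delivers a -29.4 kcal/mol reaction energy in electronic energy between the separate, relaxed molecules of the two sides at ωB97M-V/def2-TZVP//B3LYP-D3(BJ)/def2-SVP in the gas phase.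

Last comes the question of height. The step has to pass a barrier of 31.0 kcal/mol in electronic energy above the separated molecules at ωB97M-V/def2-TZVP//B3LYP-D3(BJ)/def2-SVP in the gas phase. The blind forecast of 30.0 kcal/mol for the barrier in electronic energy above the separated molecules at ωB97M-V/def2-TZVP//B3LYP-D3(BJ)/def2-SVP in the gas phase came out 1.0 kcal/mol too low, which counts as a hit.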